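The bonds to be made and broken, named by their atom labels, can all be read from this reaction: `CCC[CH2:7][CH2:9][Se@:1](C)=[O:8]>>CCC[CH:7]=[CH2:9].C[Se:1][OH:8]`. The step drawn here, read from left to right, is a selenoxide syn elimination. What do you have on the left? One molecule, a selenoxide with an unbranched chain of five carbons. Look at Se1: it carries a methyl group, the oxygen O8 and the chain carbon C9, and the drawing fixes its configuration. Now look along the chain. C9 is a methylene carbon with two hydrogens, and it is joined to C7. C7 is a methylene carbon too: one of its hydrogens is named H7, the other has no label, and its remaining carbon neighbour starts a propyl group. Which atoms take part in the change? You need five of them: H7, C7, C9, Se1 and O8. What happens to the hydrogen? H7-C7 breaks and H7-O8 forms. What happens to the selenium's hold on the chain? C9-Se1 breaks. And between the two chain carbons? C7-C9 rises to a double bond, while Se1-O8 drops to a single bond. What do you have on the right, then? Two molecules. You get an alkene, a chain of five carbons whose new feature is the double bond at its end: C9 now bears two hydrogens and C7 bears a hydrogen and the propyl group. The other is a small selenium compound whose new bond is H7-O8: Se1 now bears the methyl group and O8, and O8 bears the former H7.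

Counted from the reactant at its lowest located minimum; in this class one molecule passes through the saddle point; all at B3LYP-D3(BJ)/def2-SVP in the gas phase, the geometries and harmonic frequencies too. Vibrations keep half a quantum each even at absolute zero: the zero-point energy; its change on the way to the saddle point goes into the barrier. 19.6 kcal/mol in electronic energy, 15.6 kcal/mol with zero-point energy: a correction of -4.0 kcal/mol. Over 69 counted reactions of the class: a median of -3.6 kcal/mol, -3.9 kcal/mol to -3.3 kcal/mol for four in five. Among these reactions a correction of -3.6 kcal/mol brought the electronic barrier to the one with zero-point energy, within a margin of 0.3 kcal/mol, in at least four cases in five. Here: 19.6 kcal/mol less 3.6 kcal/mol leaves 16.0 kcal/mol, against 15.6 kcal/mol computed: 0.4 kcal/mol apart, outside the margin.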